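`C[C@H:3]1[CH:2]=[C:9](C2CCC2)[CH2:6][S:7]1(=O)=O>>C/[CH:3]=[CH:2]/[C:9](C1CCC1)=[CH2:6].O=[S:7]=O`

`C[C@H:3]1[CH:2]=[C:9](OC(F)(F)F)[CH2:6][S:7]1(=O)=O>>C/[CH:3]=[CH:2]/[C:9](OC(F)(F)F)=[CH2:6].O=[S:7]=O`

The two reactions drawn here belong to one class: read from left to right, each is a cheletropic loss of sulfur dioxide from a 3-sulfolene to a diene.

Both reactions start from the same five-membered ring, closed by S7, C3, C2, C9 and C6. S7 is a sulfur carrying two doubly bonded oxygens, C3 is a stereocentre bearing a methyl group and a hydrogen, C2-C9 is the double bond of the ring, and C6 is a methylene carbon. In each member, C3-S7 and C6-S7 break, and S7 leaves with its two oxygens. No new bond joins atoms that were apart in the ring. Along the carbon chain, C3-C2 rises to a double bond, C9-C6 rises to a double bond, and C2-C9 drops to a single bond. The one group that is changed stands on C9. In the cyclobutyl member it is a four-membered carbon ring joined through one of its ring carbons; in the trifluoromethoxy member it is an oxygen bound to C9 and to a carbon with three fluorines. C9 breaks no bond of its own and stands directly next to C6, which loses its bond to S7. The products of each member are sulfur dioxide and an open-chain diene running from the terminal methylene C6 to C3, with the group on C9 and the methyl group on C3.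

Electronic energy and the gas phase apply to every barrier here; one set of geometries, from B3LYP-D3(BJ)/def2-SVP, serves both levels; two barriers that lie 1.0 kcal/mol or less apart count as too close to call; the two barriers have the same kind of zero: the reactant at its lowest located minimum. At B3LYP-D3(BJ)/def2-SVP one finds a barrier of 19.7 kcal/mol for the cyclobutyl member and of 18.8 kcal/mol for the trifluoromethoxy member; with 0.9 kcal/mol between the two, the barriers are too close to call. For the cyclobutyl member the barrier at B3LYP-D3(BJ)/def2-TZVP is 25.0 kcal/mol, for the trifluoromethoxy member it is 23.0 kcal/mol: the two lie 2.0 kcal/mol apart, and the trifluoromethoxy member has the lower barrier. The barriers move by +5.3 kcal/mol for the cyclobutyl member and by +4.2 kcal/mol for the trifluoromethoxy member between B3LYP-D3(BJ)/def2-SVP and B3LYP-D3(BJ)/def2-TZVP; with its sign, as the trifluoromethoxy member's barrier less the cyclobutyl member's, the gap reads -0.9 kcal/mol and then -2.0 kcal/mol: a move of 1.1 kcal/mol. Taking the counted pairs of the class together, 397 pairs of 293 reactions, the median size of a barrier's move is 5.1 kcal/mol, that of a gap's move 0.5 kcal/mol; 1.2 kcal/mol or less is the move of eight gaps in ten; where the gap is called at B3LYP-D3(BJ)/def2-SVP, in 225 pairs, the order holds at B3LYP-D3(BJ)/def2-TZVP in 183, turns in none and is too close to call in 42; the count takes in this pair too. Should a further pair of this class come up, the gap at B3LYP-D3(BJ)/def2-TZVP is estimated as the gap at B3LYP-D3(BJ)/def2-SVP, plus or minus 1.2 kcal/mol in eight cases of ten; a single barrier is another matter: its median move, 5.1 kcal/mol, is at least twice the gap's, 0.5 kcal/mol; none of these numbers says how accurate either level is. This pair's gap moves by 1.1 kcal/mol, within the allowance of 1.2 kcal/mol; and an order that cannot be called at B3LYP-D3(BJ)/def2-SVP is called at B3LYP-D3(BJ)/def2-TZVP: the lower barrier is the trifluoromethoxy member's.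

How often such an estimate holds was counted on some computed cases of the class; for further cases it may hold less often.

B3LYP-D3(BJ)/def2-TZVP puts the barriers too low: on the same geometries ωB97M-V/def2-TZVP gives 34.5 kcal/mol for the cyclobutyl member and 32.3 kcal/mol for the trifluoromethoxy member.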